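The question is what happens in the step `N[C:9](N)=[N:6]O.C[C:4](=O)[NH2:8]>>C[C:4](=O)[N:6](O)[C:9](N)(N)[NH2:8]`: how much energy does it demand, and what does its transition state look like?

The forecaster pictured a four-center exchange in which N6 would attack C4 while N8 would pass over to C9. To fix the labels, partner A is `N[C:9](N)=[N:6]O`, which bears N6 and C9, and partner B is `C[C:4]([NH2:8])=O`, which bears C4 and N8. As drawn, C9 bears two amino groups and is double-bonded to N6, which carries the hydroxyl group. C4 bears a methyl group and the carbonyl oxygen besides N8. In the product, N6 carries C4, C9 and the hydroxyl group, while C9 carries four nitrogens: N6, N8 and the two amino nitrogens. N8 keeps both of its hydrogens, and C4 keeps its methyl group and its carbonyl oxygen. N8-C9 and C4-N6 are the new bonds, C4-N8 is lost, and the double bond C9-N6 drops to a single bond. The atoms C4, N6, C9 and N8 form the ring of four atoms at the transition state.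

The forecaster judged four-center steps to be costly by nature. It reasoned that N8 would be a poor leaving group and a poor nucleophile toward C9, since its lone pair would be delocalized into the carbonyl. C9 should be only weakly electrophilic because conjugation with both amino groups would stabilize its double bond. The forecaster expected the product to sacrifice that conjugation at a tetrahedral carbon. No proton relay should lower the cost, and the forecaster inferred its barrier from there. Both forming bonds should be well developed at the transition state but should stop short of their final single-bond lengths. N8-C9 should be a little shorter than C4-N6, since C4-N8 would already be stretched. The bond-order balance should be roughly even across the ring, so the transition state should lie in the middle of the path.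

In the calculation, the path runs in one stage. What does that single passage cost? Unless something else is named, an energy here is an electronic energy at M06-2X/def2-TZVP on geometries from B3LYP-D3(BJ)/def2-SVP in the gas phase, and a barrier is counted from the complex of the two partners. A first figure for the climb is a 42.7 kcal/mol barrier in electronic energy above the separated molecules at B3LYP-D3(BJ)/def2-SVP in the gas phase. Each partner pays for its change of shape, and the two distorted partners then interact. The 26.3 kcal/mol of electronic energy to distort partner A, the 50.2 kcal/mol of electronic energy to distort partner B and the electronic interaction energy of -33.8 kcal/mol between them add up to the barrier of 42.7 kcal/mol in electronic energy above the separated molecules at B3LYP-D3(BJ)/def2-SVP in the gas phase. The climb that the step demands is a 56.4 kcal/mol barrier in electronic energy above the complex of the two partners at M06-2X/def2-TZVP//B3LYP-D3(BJ)/def2-SVP in the gas phase, and the blind forecast of 45.0 kcal/mol for the barrier in electronic energy above the complex of the two partners at M06-2X/def2-TZVP//B3LYP-D3(BJ)/def2-SVP in the gas phase came out 11.4 kcal/mol too low. The step closes with a reaction energy of 15.0 kcal/mol in electronic energy between the minima at the two ends of the path at M06-2X/def2-TZVP//B3LYP-D3(BJ)/def2-SVP in the gas phase.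

How far apart do the reacting atoms stand at the saddle point? The optimised structure has N8-C9 measuring 1.87 Å at the transition state, and the forecast of 1.85 Å for N8-C9 came out 0.02 Å too short, which counts as a hit. Then comes C4-N6 measuring 1.58 Å. The forecast of 1.90 Å for C4-N6 came out 0.32 Å too long. Next stand C4-N8 measuring 1.37 Å at the reactant end of the path and C4-N8 measuring 1.66 Å at the transition state.

Where does the charge go on the way up? The charges are IAO charges and the bond orders are of Wiberg's kind, in the IAO basis, at B3LYP-D3(BJ)/def2-SVP. Among the frontier orbitals, the gap from the HOMO of partner B to the LUMO of partner A at B3LYP-D3(BJ)/def2-SVP, 8.2 eV, is larger than the gap from the HOMO of partner A to the LUMO of partner B at B3LYP-D3(BJ)/def2-SVP, 6.2 eV. Partner A has given up 0.20 e of charge at the transition state, and partner B has taken up 0.20 e of charge at the transition state. Within the ring, the reactant end and the saddle point set N6 with a charge of -0.27 e at the reactant end of the path beside N6 with a charge of -0.18 e at the transition state.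

How far has each bond come? The saddle point carries an N8-C9 bond order of 0.49, a C4-N6 bond order of 0.77 and a C4-N8 bond order of 0.68. The drawn double bond stands at a C9-N6 bond order of 1.01. N8-C9 has made 50% of its change in bond order, and C4-N6 has made 67% of its change in bond order. C4-N8 has made 45% of its change in bond order. The bond-order balance across the ring is thus less even than the forecaster expected. Along the path C4-N6 changes before C4-N8, and along the path N8-C9 lags behind C4-N6. On average the three forming and breaking bonds stand at 54% of their change in bond order at the transition state. As for the place of the saddle point on the path, the blind forecast that the transition state would be central holds: the transition state is central.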